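Let us put the step on the board: `O=[c:5]1[o:7][c:3](-c2ccc(-c3cccc(Cl)c3)s2)[n:2][s:6]1>>O=[C:5]=[O:7].Clc1cccc(-c2ccc([C:3]#[N+:2][S-:6])s2)c1`. The reactant is a five-membered ring, and the ring runs C5, O7, C3, N2, S6. C5 carries the exocyclic carbonyl oxygen and sits between O7 and S6. C3 sits between O7 and N2, and C3 also carries a thiophene ring, which in turn bears a chlorophenyl group. Reading across the arrow, C3-O7 breaks and S6-C5 breaks. C5-O7 rises to a double bond, and C3-N2 is drawn as a triple bond in the product. That product keeps C3, N2 and S6 as a chain, with a formal positive charge on N2 and a formal negative charge on S6.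

The step drawn here, read from left to right, is a loss of carbon dioxide from a 1,3,4-oxathiazol-2-one to a nitrile sulfide.

How high is the saddle point between these two sides? How far does that number differ from level to level, and what becomes of the reaction energy?

We have the saddle point and the minima on both sides optimised at B3LYP-D3(BJ)/def2-SVP in the gas phase. Every other level we take up is a single point on those geometries. Barriers are counted from the reactant at its lowest located minimum; unless something else is named they are given in electronic energy, in the gas phase, at B3LYP-D3(BJ)/def2-SVP. For the ring opening on those geometries, the calculation gives a 34.0 kcal/mol barrier in electronic energy above the reactant at its lowest located minimum at B3LYP-D3(BJ)/def2-SVP in the gas phase. Beside it stands a reaction energy of 13.3 kcal/mol in electronic energy between the separate, relaxed molecules of the two sides at B3LYP-D3(BJ)/def2-SVP in the gas phase.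

Now we turn to B3LYP/6-31G(d). The saddle point here comes out with a 34.9 kcal/mol barrier in electronic energy above the reactant at its lowest located minimum at B3LYP/6-31G(d)//B3LYP-D3(BJ)/def2-SVP in the gas phase. For the whole step we write down a reaction energy of 9.6 kcal/mol in electronic energy between the separate, relaxed molecules of the two sides at B3LYP/6-31G(d)//B3LYP-D3(BJ)/def2-SVP in the gas phase. Going from B3LYP-D3(BJ)/def2-SVP to B3LYP/6-31G(d)//B3LYP-D3(BJ)/def2-SVP, in electronic energy in the gas phase, moves the barrier, counted from the reactant at its lowest located minimum, by 0.9 kcal/mol, which counts as about the same.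

What do we get from M06-2X/6-31G(d)? The board now carries a 42.1 kcal/mol barrier in electronic energy above the reactant at its lowest located minimum at M06-2X/6-31G(d)//B3LYP-D3(BJ)/def2-SVP in the gas phase. Next to it goes a reaction energy of 19.8 kcal/mol in electronic energy between the separate, relaxed molecules of the two sides at M06-2X/6-31G(d)//B3LYP-D3(BJ)/def2-SVP in the gas phase. Going from B3LYP-D3(BJ)/def2-SVP to M06-2X/6-31G(d)//B3LYP-D3(BJ)/def2-SVP, in electronic energy in the gas phase, raises the barrier, counted from the reactant at its lowest located minimum, by 8.1 kcal/mol.

Now the basis set changes, and we are at M06-2X/def2-TZVP. Here we write a 41.0 kcal/mol barrier in electronic energy above the reactant at its lowest located minimum at M06-2X/def2-TZVP//B3LYP-D3(BJ)/def2-SVP in the gas phase. The two sides of the arrow stand at a reaction energy of 17.2 kcal/mol in electronic energy between the separate, relaxed molecules of the two sides at M06-2X/def2-TZVP//B3LYP-D3(BJ)/def2-SVP in the gas phase. Going from B3LYP-D3(BJ)/def2-SVP to M06-2X/def2-TZVP//B3LYP-D3(BJ)/def2-SVP, in electronic energy in the gas phase, raises the barrier, counted from the reactant at its lowest located minimum, by 7.0 kcal/mol.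

That leaves two levels, and we take ωB97X-D/6-311+G(d,p) to begin with. The saddle point carries a 38.7 kcal/mol barrier in electronic energy above the reactant at its lowest located minimum at ωB97X-D/6-311+G(d,p)//B3LYP-D3(BJ)/def2-SVP in the gas phase. For the whole step we note a reaction energy of 14.5 kcal/mol in electronic energy between the separate, relaxed molecules of the two sides at ωB97X-D/6-311+G(d,p)//B3LYP-D3(BJ)/def2-SVP in the gas phase. Going from B3LYP-D3(BJ)/def2-SVP to ωB97X-D/6-311+G(d,p)//B3LYP-D3(BJ)/def2-SVP, in electronic energy in the gas phase, raises the barrier, counted from the reactant at its lowest located minimum, by 4.7 kcal/mol.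

The final entry on the board is ωB97X-D/def2-TZVP. The ring opening now shows a 41.6 kcal/mol barrier in electronic energy above the reactant at its lowest located minimum at ωB97X-D/def2-TZVP//B3LYP-D3(BJ)/def2-SVP in the gas phase. The step as a whole shows a reaction energy of 17.0 kcal/mol in electronic energy between the separate, relaxed molecules of the two sides at ωB97X-D/def2-TZVP//B3LYP-D3(BJ)/def2-SVP in the gas phase. Going from B3LYP-D3(BJ)/def2-SVP to ωB97X-D/def2-TZVP//B3LYP-D3(BJ)/def2-SVP, in electronic energy in the gas phase, raises the barrier, counted from the reactant at its lowest located minimum, by 7.6 kcal/mol.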